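Three groups sit on the carbons that react. In the ketene `CC(C)[C:3](C)=[C:2]=O`, the end carbon C3 carries a methyl group and an isopropyl group and is doubly bonded to the central carbon C2, which has no substituent beyond its own doubly bonded oxygen. In the aldehyde `C1CC1[CH:9]=[O:5]`, the carbonyl carbon C9 carries a cyclopropyl group and one hydrogen, and its doubly bonded oxygen is O5. The isopropyl group is joined to C3 through its central carbon, and the cyclopropyl group is joined to C9 through one of its ring carbons, so the atom next to C3 on that side and the atom next to C9 each bear one hydrogen and two other carbons. As drawn, the two molecules combine: `CC(C)[C:3](C)=[C:2]=O.C1CC1[CH:9]=[O:5]>>CC(C)[C@@:3]1(C)[C:2](=O)[O:5][C@H:9]1C1CC1`. Two bonds form: C3-C9 joins the end carbon of the ketene to the aldehyde carbon, and C2-O5 joins the central carbon of the ketene to the aldehyde oxygen. In the same step, C3-C2 drops to a single bond and C9-O5 drops to a single bond. The product `CC(C)[C@@]1(C)C(=O)O[C@H]1C1CC1` is a lactone with a four-membered ring. In `CC(C)[C@@:3]1(C)[C:2](=O)[O:5][C@H:9]1C1CC1` the ring runs through C3, C2, O5 and C9 and back to C3. C2 keeps its other oxygen outside the ring as a carbonyl group, so the ring holds an ester group at C2 and O5. The methyl and isopropyl groups stay on C3, now a ring carbon bound to C2 and C9. The cyclopropyl group and the hydrogen stay on C9, now a ring carbon bound to O5 and C3. The three carbon groups thus sit on two adjacent ring carbons. Each of C3 and C9 bears four different groups, and the product is drawn with a defined configuration at these two centres.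

This reaction's class has a card, which rests on 32 reactions of our own computing; each is, as drawn, a [2+2] cycloaddition of a ketene with a carbonyl compound to a beta-lactone, and has a path that joins its two ends; all of them pair a disubstituted ketene with an aliphatic aldehyde, and vary in the second group, beside methyl, on the ketene's end carbon and in the group on the aldehyde's carbonyl carbon. A barrier counts from the separated molecules; all energies are electronic, at ωB97M-V/def2-TZVP//B3LYP-D3(BJ)/def2-SVP in the gas phase. On the card the middle eight tenths of the barriers run from 16.3 kcal/mol to 26.7 kcal/mol, around a median of 22.8 kcal/mol. As an estimate for a member left out, the median of the others has a mean absolute error of 3.5 kcal/mol; for 25% of the members it lies within two kcal/mol. Made without this reaction, the estimate is 22.8 kcal/mol. Its calculated barrier is 26.8 kcal/mol. Among the card's barriers this one lies at the upper edge of the span that holds eight of ten. The estimate came out 4.0 kcal/mol too low, a miss about as large as the card's mean error of 3.5 kcal/mol. At the saddle point, for C3-C9 eight of ten of the card's reactions have 2.13 Å to 2.56 Å, the card estimates 2.35 Å, and the calculation gives 2.57 Å; for C2-O5 eight of ten of the card's reactions have 1.66 Å to 2.14 Å, the card estimates 1.85 Å, and the calculation gives 1.61 Å. Judged by how far the bond changes have come, the transition state is central.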